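Take the reaction as drawn, `C[N-:6][N+:2]#[C:7]c1ccc(F)cc1.CCO[C:1]#[CH:8]>>CCO[c:1]1[c:7](-c2ccc(F)cc2)[n:2][n:6](C)[cH:8]1`, and look at what sits on the reacting atoms. C7 carries the fluorophenyl group, N6 carries a methyl group, and N2 lies between them with the formal positive charge. On the other partner, C1 bears the ethoxy group and C8 bears a hydrogen. The step drawn here, read from left to right, is a 1,3-dipolar cycloaddition of a nitrile imine to an alkyne. Which bonds must form? Two do, C7-C1 and N6-C8. The product holds a new five-membered ring.

What would you expect from these structures alone? The forecaster reasoned that the ethoxy group would make the terminal carbon C8 the nucleophilic end of the alkyne. It thought the linear dipole would bend only slightly on the way to the saddle point. The forecaster expected the reaction energy to come from trading the two pi bonds of the triple bond and the weak nitrogen-nitrogen linkage for two strong sigma bonds and an aromatic ring, but that tally is mistaken: the alkyne and the dipole each give up one pi bond, and the nitrogen-nitrogen bond stays intact.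

So how high is the barrier? Unless something else is named, barriers are counted from the separated molecules and given in electronic energy, in the gas phase, at ωB97M-V/def2-TZVP//B3LYP-D3(BJ)/def2-SVP. The calculation arrives at a barrier of 6.9 kcal/mol in electronic energy above the separated molecules at ωB97M-V/def2-TZVP//B3LYP-D3(BJ)/def2-SVP in the gas phase. The blind forecast of 9.0 kcal/mol for the barrier in electronic energy above the separated molecules at ωB97M-V/def2-TZVP//B3LYP-D3(BJ)/def2-SVP in the gas phase was 2.1 kcal/mol too high.

Now keep the same saddle point and change what you count. Next comes a barrier of 7.5 kcal/mol in electronic energy with zero-point energy above the separated molecules at ωB97M-V/def2-TZVP//B3LYP-D3(BJ)/def2-SVP in the gas phase. After that you have a barrier of 7.2 kcal/mol in enthalpy above the separated molecules at ωB97M-V/def2-TZVP//B3LYP-D3(BJ)/def2-SVP in the gas phase. And the step to free energy? Here you meet a barrier of 20.3 kcal/mol in free energy (harmonic, 1 atm) above the separated molecules at ωB97M-V/def2-TZVP//B3LYP-D3(BJ)/def2-SVP in the gas phase.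

The treatment of low modes after Grimme places each vibration's entropy between that of a harmonic oscillator and that of a free rotor, the softer the vibration the closer to the rotor, while zero-point energy and enthalpy stay harmonic. With that treatment you read a barrier of 21.0 kcal/mol in free energy (low modes after Grimme, 1 atm) above the separated molecules at ωB97M-V/def2-TZVP//B3LYP-D3(BJ)/def2-SVP in the gas phase. Change the standard state and you reach a barrier of 18.4 kcal/mol in free energy (harmonic, 1 M) above the separated molecules at ωB97M-V/def2-TZVP//B3LYP-D3(BJ)/def2-SVP in the gas phase. The Grimme treatment in that standard state gives a barrier of 19.1 kcal/mol in free energy (low modes after Grimme, 1 M) above the separated molecules at ωB97M-V/def2-TZVP//B3LYP-D3(BJ)/def2-SVP in the gas phase.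

What happens at other levels of theory? On the geometries optimised at B3LYP-D3(BJ)/def2-SVP, the saddle point's and those of the minima on both sides, the barrier in electronic energy above the separated molecules in the gas phase comes to 3.2 kcal/mol at B3LYP-D3(BJ)/def2-SVP, 6.2 kcal/mol at B3LYP-D3(BJ)/def2-TZVP, 8.9 kcal/mol at M06-2X/def2-TZVP, 3.1 kcal/mol at PBE0-D3(BJ)/def2-SVP and 6.9 kcal/mol at ωB97M-V/def2-TZVP. Set against the level of the geometry, going from B3LYP-D3(BJ)/def2-SVP to B3LYP-D3(BJ)/def2-TZVP//B3LYP-D3(BJ)/def2-SVP, in electronic energy in the gas phase, raises the barrier, counted from the separated molecules, by 3.0 kcal/mol. In the same comparison, going from B3LYP-D3(BJ)/def2-SVP to M06-2X/def2-TZVP//B3LYP-D3(BJ)/def2-SVP, in electronic energy in the gas phase, raises the barrier, counted from the separated molecules, by 5.7 kcal/mol. Finally, going from B3LYP-D3(BJ)/def2-SVP to PBE0-D3(BJ)/def2-SVP//B3LYP-D3(BJ)/def2-SVP, in electronic energy in the gas phase, moves the barrier, counted from the separated molecules, by 0.1 kcal/mol: the two values count as about the same.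

Where does the step lead? The path shows a reaction energy that comes to -113.6 kcal/mol in electronic energy between the minima at the two ends of the path at ωB97M-V/def2-TZVP//B3LYP-D3(BJ)/def2-SVP in the gas phase. The geometry's own level has a reaction energy that comes to -110.3 kcal/mol in electronic energy between the minima at the two ends of the path at B3LYP-D3(BJ)/def2-SVP in the gas phase. The separated molecules show a reaction energy that comes to -117.9 kcal/mol in electronic energy between the separate, relaxed molecules of the two sides at ωB97M-V/def2-TZVP//B3LYP-D3(BJ)/def2-SVP in the gas phase. The blind forecast of -74.0 kcal/mol for the reaction energy in electronic energy between the separate, relaxed molecules of the two sides at ωB97M-V/def2-TZVP//B3LYP-D3(BJ)/def2-SVP in the gas phase was 43.9 kcal/mol too high.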